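How high is the barrier when this ring starts to move? Here is the drawing: `c1cc(c(cc1-n1ccc(CO)n1)F)Nc1ncc2ccc(nc2c1)[C@H:8]([CH:5]1[CH2:2][CH2:6][N:3]([CH3:1])[CH2:7][CH2:4]1)C`. The moving part is the saturated ring C2-C6-N3-C7-C4-C5, with nitrogen N3 as its only heteroatom. N3 carries the methyl C1, and C5 carries C8. C8 holds a methyl and fused aromatic rings, which reach through an amine nitrogen to a fluorinated benzene ring and then a pyrazole with a hydroxymethyl group. What happens here is a piperidine ring moving out of its chair. All of the numbers in these notes come from one computed path. Energies and structures rest on a neural network potential, OrbMol v2. Before anything else, I read the starting positions of the two ring substituents. C1 on N3 is axial and C8 on C5 is equatorial in the starting chair.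

The forecaster began from cyclohexane and treated this ring as a slightly softer version of it. Angle and torsion strain around N3 seemed to cost less than around carbon, as N3 carried a lone pair instead of a hydrogen and had slightly shorter bonds. The forecaster then noticed that the start was not the best chair, with the methyl C1 suffering gauche contacts with the axial hydrogens across the ring. Part of that penalty seemed likely to come back as the ring flattened and twisted and C1 moved away from those hydrogens. Both the crest and the end point therefore looked lower relative to this start, although the forecaster judged that the crest kept some of the crowding. The group on C5 was expected to take a roughly pseudo-equatorial place in the twist-boat and to lose a little rotamer packing there. The distant aromatic system was thought to contribute little else.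

Now for the calculation. The two minima are a chair and a twist-boat. The scale is gas-phase electronic energy, from the starting form. The path passes over a saddle point 10.3 kcal/mol above the start. A single initial conformer stands behind the barrier. The forecast of 9.5 kcal/mol for the barrier lay 0.8 kcal/mol too low. On to the end of the path. The end lies 4.2 kcal/mol above the start. The forecast of 3.5 kcal/mol for end minus start lay 0.7 kcal/mol too low. The twist-boat is held in place by 6.1 kcal/mol for the reverse step. Next comes the geometry, starting with the ring as a whole. The ring's puckering amplitude is 0.55 Å in the chair, 0.54 Å at the top of the barrier and 0.77 Å in the twist-boat. The energy scale needs a footnote in my notebook. The potential approximates ωB97M-V in def2-TZVPD. Then I checked the nitrogen itself. In the chair the sum of the three bond angles at N3 is about 335°, at the top of the barrier 339°, in the twist-boat about 335°. The path has a clear limit, and I want that written down too. The step ends before the opposite chair, which was not calculated. One thing to carry to the next drawing: a chair with an axial group need not be the lower of the ring's two chairs.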